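`FC(F)[C:4]1=[CH:6][C:7](=[O:5])[C:1](=[O:10])[O:2]1`

Both molecules are five-membered rings of O2, C1, C7, C6 and C4, with carbonyl oxygens O10 on C1 and O5 on C7. In `[O:5]=[C:7]1[CH:6]=[C:4](C(F)F)[O:2][C:1]1=[O:10]` a difluoromethyl group stands on C4; `O=C1C=C(c2cccnc2)OC1=O` has a 3-pyridyl group on that atom and differs in nothing else. The reaction opens the ring and expels carbon monoxide, written for the difluoromethyl member as `FC(F)[C:4]1=[CH:6][C:7](=[O:5])[C:1](=[O:10])[O:2]1>>FC(F)[C:4]([CH:6]=[C:7]=[O:5])=[O:2].[C-:1]#[O+:10]`. O2-C1 breaks and C1-C7 breaks, releasing C1 with O10 as `[C-]#[O+]`. O2-C4 rises to a double bond, C6-C4 drops to a single bond, C7-C6 rises to a double bond and C1-O10 rises to a triple bond. The open chains left are `[O:5]=[C:7]=[CH:6][C:4](=[O:2])C(F)F` and `[O:5]=[C:7]=[CH:6][C:4](=[O:2])c1cccnc1`. The varied group sits on neither breaking bond. Its ring atom C4 is bonded to O2, an atom that loses a bond, and stands two bonds from C7 through C6.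

What does the change at C4 do to the barrier? How far has each breaking bond come at each transition state, and where does each step end? The level is ωB97M-V/def2-TZVP//B3LYP-D3(BJ)/def2-SVP in the gas phase and the energies are given in electronic energy, unless something else is named; a barrier is counted from the reactant at its lowest located minimum. In the calculation, going from the difluoromethyl member to the 3-pyridyl member raises the barrier in electronic energy above the reactant at its lowest located minimum at ωB97M-V/def2-TZVP//B3LYP-D3(BJ)/def2-SVP in the gas phase by 2.9 kcal/mol, from 24.6 kcal/mol to 27.5 kcal/mol.

What do the two transition states look like? The bond orders are of Wiberg's kind, in the IAO basis and the charges are IAO charges, at B3LYP-D3(BJ)/def2-SVP. Of the two breaking bonds, O2-C1 is the one whose atom O2 is bonded to C4. Set side by side, the two members are about the same in the share of its change in bond order that O2-C1 has made and the charge on C7, all at the transition state. Next comes C1-C7: C1-C7 has covered 53% of the way to its product bond order at the transition state of the difluoromethyl member, and C1-C7 has covered 58% of the way to its product bond order at the transition state of the 3-pyridyl member. Which of the two bonds has moved further within one member? O2-C1 is further along than C1-C7 at the transition state of the difluoromethyl member, and at the transition state of the 3-pyridyl member, O2-C1 is further along than C1-C7. As for the place on the path, the transition state is late in both members.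

The atoms of O2-C1 carry charge at these saddle points. The calculation places O2 with a charge of -0.40 e at the transition state of the difluoromethyl member beside C1 with a charge of 0.30 e. The other member has O2 with a charge of -0.42 e at the transition state of the 3-pyridyl member beside C1 with a charge of 0.28 e.

Where does each step end, once the fragments have separated? For the two product sides, the reaction energy in electronic energy between the separate, relaxed molecules of the two sides at ωB97M-V/def2-TZVP//B3LYP-D3(BJ)/def2-SVP in the gas phase for the 3-pyridyl member, 13.4 kcal/mol, is higher than that for the difluoromethyl member, 9.9 kcal/mol. A further comparison takes up the barriers: the barrier in electronic energy above the reactant at its lowest located minimum at B3LYP-D3(BJ)/def2-SVP in the gas phase for the difluoromethyl member, 23.9 kcal/mol, is lower than that for the 3-pyridyl member, 27.8 kcal/mol.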